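Notes to self, drawing first: `N[C:8](=NC(=O)[C:4](O)=[O:9])[NH2:5]>>N[C:8]1=NC(=O)[C:4](O)([NH2:5])[O:9]1`. C8 is the carbon of an acylated guanidine unit and bears three nitrogens: N5 as an amino group, a second amino group and the doubly bonded chain nitrogen. C4 is a carboxyl carbon, with a hydroxyl group and the double bond to O9, and a carbonyl carbon links it to the chain nitrogen.

What changes in this step is this: a carbon-nitrogen bond forms, a carbon-oxygen bond forms, a carbon-nitrogen bond breaks and a carbon-oxygen double bond becomes a single bond; the class of this step holds steps that start from one molecule, taken from two public data sets and computed anew, that share one pattern of such changes with it. For the class it counts which bonds change and which of them share an atom, nothing else in the molecule; no member has more than 9 non-hydrogen atoms.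

The reactant is an open chain, with C8, the chain nitrogen, the carbonyl carbon and C4 in a row. N5 starts on C8 and O9 starts on C4, and these two atoms are the ones that change partners. C8-N5 breaks and C4-N5 forms, which puts the amino group N5 on the carboxyl carbon. C8-O9 forms in the same step, and C4-O9 drops to a single bond. At the saddle point C4, N5, C8 and O9 form a ring of four atoms.

New in the product is a five-membered ring closed through O9, made up of C8, the chain nitrogen, the carbonyl carbon, C4 and O9. C4 now bears the hydroxyl group, the amino group N5 and ring oxygen O9, while C8 bears one amino group, O9 and the double bond to the ring nitrogen.

B3LYP-D3(BJ)/def2-SVP, gas phase, for energies, geometries and harmonic frequencies alike; in this class one molecule passes through the saddle point, and both barriers count from the minimum at the reactant end of the path. To the electronic barrier is added the change in zero-point energy, the energy that a molecule's vibrations keep even at absolute zero. A correction of -0.2 kcal/mol leads from this step's barrier of 75.3 kcal/mol in electronic energy to 75.1 kcal/mol with zero-point energy. Four in five of 104 counted steps of the class show a correction from -3.2 kcal/mol to -0.8 kcal/mol, median -1.8 kcal/mol; this step's correction lies over that range. An estimate for a further step of the class: its electronic barrier with 1.8 kcal/mol taken off, give or take 1.4 kcal/mol; at least four counted steps in five bear that out. Checked on this step itself: 73.5 kcal/mol from the rule, 75.1 kcal/mol from the calculation, a distance of 1.6 kcal/mol, outside the margin. B3LYP-D3(BJ)/def2-SVP puts this step's electronic barrier too high: on the same geometries ωB97M-V/def2-TZVP gives 65.4 kcal/mol.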